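`N#Cc1ccc(/[N:7]=[CH:1]/[CH:2]=[CH:3]\[CH3:8])cc1`

Nitrogen N7 carries a benzene ring with a cyano group para to it, and N7 is double-bonded to C1. C1 is joined to C2, C2 is double-bonded to C3, and C3 bears the methyl carbon C8, one of whose hydrogens is named H8. N7 stands at one end of this chain and C8 at the other. The reaction as drawn is `N#Cc1ccc(/[N:7]=[CH:1]/[CH:2]=[CH:3]\[CH3:8])cc1>>N#Cc1ccc([NH:7]/[CH:1]=[CH:2]\[CH:3]=[CH2:8])cc1`. In the drawn product, the former H8 stands on N7, C8 is a methylene end, and the ring with its cyano group is unchanged. H8-N7 forms and H8-C8 breaks. C8-C3 rises to a double bond, and C2-C1 rises to a double bond. C3-C2 drops to a single bond, and C1-N7 drops to a single bond.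

The step drawn here, read from left to right, is a [1,5] sigmatropic shift of hydrogen from a methyl group, cis to the imine carbon and facing the lone pair of nitrogen, to the nitrogen of a 1-azadiene, giving a dienamine.

The saddle point and the minima on both sides were optimised at B3LYP-D3(BJ)/def2-SVP, and every other level here is a single point on those geometries. How high is the barrier at the geometry's own level? How far does that number differ at each of the other levels? And where does the product lie against the reactant at each of them? Unless the sentence names something else, read every energy as electronic energy at B3LYP-D3(BJ)/def2-SVP in the gas phase and every barrier as measured from the reactant at its lowest located minimum.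

The shifts come first, level by level. Take first B3LYP/6-31G(d) and B3LYP-D3(BJ)/6-31G(d). Set against B3LYP-D3(BJ)/def2-SVP, B3LYP/6-31G(d)//B3LYP-D3(BJ)/def2-SVP raises the barrier, counted from the reactant at its lowest located minimum, by 5.7 kcal/mol; both barriers are in electronic energy in the gas phase. Next, set against B3LYP-D3(BJ)/def2-SVP, B3LYP-D3(BJ)/6-31G(d)//B3LYP-D3(BJ)/def2-SVP raises the barrier, counted from the reactant at its lowest located minimum, by 4.3 kcal/mol; both barriers are in electronic energy in the gas phase. Then come PBE0-D3(BJ)/def2-SVP and PBE0-D3(BJ)/def2-TZVP. Here, set against B3LYP-D3(BJ)/def2-SVP, PBE0-D3(BJ)/def2-SVP//B3LYP-D3(BJ)/def2-SVP lowers the barrier, counted from the reactant at its lowest located minimum, by 1.9 kcal/mol; both barriers are in electronic energy in the gas phase. For the second of this pair, set against B3LYP-D3(BJ)/def2-SVP, PBE0-D3(BJ)/def2-TZVP//B3LYP-D3(BJ)/def2-SVP moves the barrier, counted from the reactant at its lowest located minimum, by 0.4 kcal/mol: the two values count as about the same; both barriers are in electronic energy in the gas phase. One level remains, ωB97M-V/def2-TZVP. In the calculation, set against B3LYP-D3(BJ)/def2-SVP, ωB97M-V/def2-TZVP//B3LYP-D3(BJ)/def2-SVP raises the barrier, counted from the reactant at its lowest located minimum, by 4.7 kcal/mol; both barriers are in electronic energy in the gas phase.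

Now the barriers themselves, with the geometry's own level at the head and the others in the same order. On the geometries optimised at B3LYP-D3(BJ)/def2-SVP, the saddle point's and those of the minima on both sides, the barrier in electronic energy above the reactant at its lowest located minimum in the gas phase comes to 25.9 kcal/mol at B3LYP-D3(BJ)/def2-SVP, 31.6 kcal/mol at B3LYP/6-31G(d), 30.2 kcal/mol at B3LYP-D3(BJ)/6-31G(d), 24.0 kcal/mol at PBE0-D3(BJ)/def2-SVP, 26.3 kcal/mol at PBE0-D3(BJ)/def2-TZVP and 30.6 kcal/mol at ωB97M-V/def2-TZVP.

The reaction energies remain, in that same order of levels. The series opens with a -0.5 kcal/mol reaction energy between the reactant and the product, each at its lowest located minimum, in electronic energy at B3LYP-D3(BJ)/def2-SVP in the gas phase. The next entry is a 5.2 kcal/mol reaction energy between the reactant and the product, each at its lowest located minimum, in electronic energy at B3LYP/6-31G(d)//B3LYP-D3(BJ)/def2-SVP in the gas phase. Beside it stands a 4.9 kcal/mol reaction energy between the reactant and the product, each at its lowest located minimum, in electronic energy at B3LYP-D3(BJ)/6-31G(d)//B3LYP-D3(BJ)/def2-SVP in the gas phase. The step then comes out with a -1.0 kcal/mol reaction energy between the reactant and the product, each at its lowest located minimum, in electronic energy at PBE0-D3(BJ)/def2-SVP//B3LYP-D3(BJ)/def2-SVP in the gas phase. The entry after that is a 0.4 kcal/mol reaction energy between the reactant and the product, each at its lowest located minimum, in electronic energy at PBE0-D3(BJ)/def2-TZVP//B3LYP-D3(BJ)/def2-SVP in the gas phase. The series closes with a 2.0 kcal/mol reaction energy between the reactant and the product, each at its lowest located minimum, in electronic energy at ωB97M-V/def2-TZVP//B3LYP-D3(BJ)/def2-SVP in the gas phase.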